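I start from the drawing: `C/[CH:3]=[S+:7]/[O-:1].CC[C:4]#[C:2]C(=O)OC>>CC[C:4]1=[C:2](C(=O)OC)[O:1][S:7][C@H:3]1C`. I take the left molecule. C3 carries a methyl group and one hydrogen and is double-bonded to S7. S7 carries a formal positive charge, and O1, bonded to it, carries a formal negative charge. Now the right molecule. C4 carries an ethyl group, C2 carries the methyl ester group, and a triple bond joins the two. Right of the arrow stands a ring of five atoms: C3, C4, C2, O1 and S7. Two bonds form: C3-C4 and O1-C2. C3-S7 drops to a single bond. C4-C2 drops to a double bond. The methyl, ethyl and ester groups all stay outside the ring.

As drawn, from left to right, this step is a 1,3-dipolar cycloaddition of a sulfine (a thiocarbonyl oxide) to an alkyne.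

So I have one saddle point to think about. How high is it? And high in what sense: which kind of energy, which zero, which level? I fix a convention before I quote anything. Barriers are counted from the separated molecules; unless something else is named they are given in electronic energy, in the gas phase, at ωB97M-V/def2-TZVP//B3LYP-D3(BJ)/def2-SVP.

I begin with the bare number. The calculation gives a 21.3 kcal/mol barrier in electronic energy above the separated molecules at ωB97M-V/def2-TZVP//B3LYP-D3(BJ)/def2-SVP in the gas phase.

Now I add the thermal terms, one at a time. Zero-point energy is the next term, and with it the step has a 22.3 kcal/mol barrier in electronic energy with zero-point energy above the separated molecules at ωB97M-V/def2-TZVP//B3LYP-D3(BJ)/def2-SVP in the gas phase. Enthalpy comes next, and the computed value is a 21.8 kcal/mol barrier in enthalpy above the separated molecules at ωB97M-V/def2-TZVP//B3LYP-D3(BJ)/def2-SVP in the gas phase.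

The free energy of activation is the difference in Gibbs energy between the saddle point and the separated molecules, at a given temperature and standard state. The step carries a 36.3 kcal/mol barrier in free energy (harmonic, 1 atm) above the separated molecules at ωB97M-V/def2-TZVP//B3LYP-D3(BJ)/def2-SVP in the gas phase. I check the shift at the level of the geometry, where going from electronic energy to free energy (harmonic, 1 atm) at B3LYP-D3(BJ)/def2-SVP in the gas phase raises the barrier, counted from the separated molecules, by 15.0 kcal/mol. Now I change the treatment of the low modes, and the calculation returns a 36.3 kcal/mol barrier in free energy (low modes after Grimme, 1 atm) above the separated molecules at ωB97M-V/def2-TZVP//B3LYP-D3(BJ)/def2-SVP in the gas phase.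

Then the standard state. With the harmonic treatment, the step has a 34.4 kcal/mol barrier in free energy (harmonic, 1 M) above the separated molecules at ωB97M-V/def2-TZVP//B3LYP-D3(BJ)/def2-SVP in the gas phase. With the low modes treated after Grimme, the calculation returns a 34.4 kcal/mol barrier in free energy (low modes after Grimme, 1 M) above the separated molecules at ωB97M-V/def2-TZVP//B3LYP-D3(BJ)/def2-SVP in the gas phase.

I go back to electronic energy and hold the geometries still. What does each level give? Keeping the structures of the saddle point and of the minima on both sides as B3LYP-D3(BJ)/def2-SVP gave them, the barrier in electronic energy above the separated molecules in the gas phase is 11.1 kcal/mol at B3LYP-D3(BJ)/def2-SVP, 18.6 kcal/mol at B3LYP-D3(BJ)/def2-TZVP, 14.9 kcal/mol at M06-2X/6-31G(d), 10.8 kcal/mol at PBE0-D3(BJ)/def2-SVP and 21.3 kcal/mol at ωB97M-V/def2-TZVP.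

I take the shifts in turn. To begin with, going from B3LYP-D3(BJ)/def2-SVP to B3LYP-D3(BJ)/def2-TZVP//B3LYP-D3(BJ)/def2-SVP, in electronic energy in the gas phase, raises the barrier, counted from the separated molecules, by 7.5 kcal/mol. Next, going from B3LYP-D3(BJ)/def2-SVP to M06-2X/6-31G(d)//B3LYP-D3(BJ)/def2-SVP, in electronic energy in the gas phase, raises the barrier, counted from the separated molecules, by 3.8 kcal/mol. Then, going from B3LYP-D3(BJ)/def2-SVP to PBE0-D3(BJ)/def2-SVP//B3LYP-D3(BJ)/def2-SVP, in electronic energy in the gas phase, moves the barrier, counted from the separated molecules, by 0.3 kcal/mol, which counts as about the same.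

Where does the step lead? The path has a reaction energy in electronic energy between the minima at the two ends of the path at B3LYP-D3(BJ)/def2-SVP in the gas phase that comes to -54.9 kcal/mol. It also has a reaction energy in electronic energy between the minima at the two ends of the path at ωB97M-V/def2-TZVP//B3LYP-D3(BJ)/def2-SVP in the gas phase that comes to -46.2 kcal/mol.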